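`FC(F)[CH2:3][OH:1].Fc1c(F)c(F)c([C:2](C(F)F)=[O:5])c(F)c1F>>FC(F)[CH:3]=[O:1].Fc1c(F)c(F)c([C@H:2](C(F)F)[OH:5])c(F)c1F`

`FC(F)[CH2:3][OH:1].FC(F)[C:2](c1ccc(Br)cc1)=[O:5]>>FC(F)[CH:3]=[O:1].FC(F)[C@H:2](c1ccc(Br)cc1)[OH:5]`

Each of the two reactions drawn here, read from left to right, is an uncatalysed transfer of two hydrogens from an alcohol to a carbonyl group.

The single change between the two structures is the aryl group of the ketone. The pentafluorophenyl member carries a six-membered ring with fluorine on each of its five free ring carbons; the 4-bromophenyl member carries a six-membered ring with bromine on the carbon opposite the point of attachment and hydrogen on the other four. In each member this ring is bonded directly to C2, the carbonyl carbon, an atom that gains a bond in the reaction. No bond of the ring forms or breaks. C2 also bears a difluoromethyl group and is double-bonded to O5. The other reactant is the same alcohol in both members: O1 bears H1, and C3 bears H3, a second hydrogen and a difluoromethyl group.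

Two bonds form, H3-C2 and H1-O5, and two break, H3-C3 and O1-H1. H3 passes from C3 to C2, and H1 passes from O1 to O5. C3-O1 rises to a double bond, and C2-O5 drops to a single bond. The alcohol ends as difluoroacetaldehyde, with C3 as its carbonyl carbon and O1 as its carbonyl oxygen. Each ketone ends as a secondary alcohol in which C2 bears the former H3, the hydroxyl group made of O5 and the former H1, the difluoromethyl group and the aryl ring.

One set of geometries, from B3LYP-D3(BJ)/def2-SVP, serves both levels; the kind of energy and the medium stay the same throughout: electronic energy, in the gas phase; for either member a barrier is the height above the separated molecules; a gap is called only where it is larger than 1.0 kcal/mol.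

For the pentafluorophenyl member the barrier at M06-2X/def2-TZVP is 30.8 kcal/mol, for the 4-bromophenyl member it is 33.4 kcal/mol: the two lie 2.6 kcal/mol apart, and the pentafluorophenyl member has the lower barrier.

At ωB97M-V/def2-TZVP the calculation gives 31.1 kcal/mol for the pentafluorophenyl member and 33.7 kcal/mol for the 4-bromophenyl member: the pentafluorophenyl member has the lower barrier, by 2.6 kcal/mol.

The change from M06-2X/def2-TZVP to ωB97M-V/def2-TZVP moves the pentafluorophenyl member's barrier by +0.3 kcal/mol and the 4-bromophenyl member's by +0.3 kcal/mol: taken as the 4-bromophenyl member's barrier less the pentafluorophenyl member's, the gap is +2.6 kcal/mol before the change and after, the same to the tenth.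

Taking the counted pairs of the class together, 271 pairs of 267 reactions, a barrier's move has a median size of 1.2 kcal/mol, a gap's move one of 0.2 kcal/mol, and eight of ten gaps move by no more than 0.3 kcal/mol; of the 144 pairs whose gap is called at M06-2X/def2-TZVP, the order at ωB97M-V/def2-TZVP is the same in 133, the reverse in none and too close to call in 11; this pair is among those counted.

For a further pair of this class, take the gap at M06-2X/def2-TZVP as the estimate of the gap at ωB97M-V/def2-TZVP, usually to within 0.3 kcal/mol; against a gap's 0.2 kcal/mol, a barrier's own median move is 1.2 kcal/mol: twice as much or more; what is counted is what the change of level does to a pair's gap, not the error of either level.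

For this pair the gap's move is 0.0 kcal/mol: within the 0.3 kcal/mol that covers eight cases of ten; and the order stands: the lower barrier is the pentafluorophenyl member's at M06-2X/def2-TZVP and at ωB97M-V/def2-TZVP.

How often such an estimate holds was counted on some computed cases of the class; for further cases it may hold less often.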